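`O=[N+]([O-])c1ccc([S-:1])cc1.CC[S@+:6](C)[CH3:7]`

Let us start with what sits on the reacting atoms. S1 carries the negative charge and hangs on a benzene ring, with a nitro group in the para position. S6 carries the positive charge and holds an ethyl group and two methyl groups, and C7 is one of those methyls. Here is the reaction on the board: `O=[N+]([O-])c1ccc([S-:1])cc1.CC[S@+:6](C)[CH3:7]>>O=[N+]([O-])c1ccc([S:1][CH3:7])cc1.CC[S:6]C`. Reading across, S1-C7 forms and C7-S6 breaks. The two ions on the left become two neutral molecules on the right. The step drawn here, read from left to right, is a bimolecular nucleophilic substitution at an onium salt by an anion.

What might a chemist make of this with only the drawing to go on? The forecaster reasoned that a soft and polarizable S1 should suit a soft methyl carbon bearing a positive leaving group. It reasoned that the para nitro group delocalizes the charge on S1 and that this should raise the barrier somewhat. The forecaster judged the departing neutral sulfide an excellent leaving group. A methyl carbon was thought to offer little resistance. The forecaster concluded that these points should fix its figure for the barrier. The forecaster expected a clearly downhill step from the strong new carbon-sulfur bond. It reasoned that the nitro group would reduce that drive by stabilizing the anion. It argued that the polar medium should screen the ions and that this would offset part of the drive as well.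

Now we fix the convention: unless the sentence names something else, read every energy as electronic energy at ωB97M-V/def2-TZVP on geometries from B3LYP-D3(BJ)/ma-def2-SVP (with p functions on hydrogen) in a conductor-like polarizable continuum model of acetonitrile and every barrier as measured from the separated molecules; the geometries were optimised in that medium too. The saddle point of this step gives a 19.1 kcal/mol barrier in electronic energy above the separated molecules at ωB97M-V/def2-TZVP//B3LYP-D3(BJ)/ma-def2-SVP (with p functions on hydrogen) in a conductor-like polarizable continuum model of acetonitrile. The blind forecast of 14.0 kcal/mol for the barrier in electronic energy above the separated molecules at ωB97M-V/def2-TZVP//B3LYP-D3(BJ)/ma-def2-SVP (with p functions on hydrogen) in a conductor-like polarizable continuum model of acetonitrile lies 5.1 kcal/mol under the calculated value.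

That saddle point now stays on the board, and we change only the way we count its height. With zero-point vibrations in the count, the calculation has an 18.5 kcal/mol barrier in electronic energy with zero-point energy above the separated molecules at ωB97M-V/def2-TZVP//B3LYP-D3(BJ)/ma-def2-SVP (with p functions on hydrogen) in a conductor-like polarizable continuum model of acetonitrile. The enthalpy of activation is the heat content of the saddle point minus that of the separated reactants, with vibrational and thermal energy and the pressure-volume term included. For our step we write down a 19.2 kcal/mol barrier in enthalpy above the separated molecules at ωB97M-V/def2-TZVP//B3LYP-D3(BJ)/ma-def2-SVP (with p functions on hydrogen) in a conductor-like polarizable continuum model of acetonitrile.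

Free energy is the next column. Here the harmonic treatment yields a 27.1 kcal/mol barrier in free energy (harmonic, 1 atm) above the separated molecules at ωB97M-V/def2-TZVP//B3LYP-D3(BJ)/ma-def2-SVP (with p functions on hydrogen) in a conductor-like polarizable continuum model of acetonitrile. Treating the low modes after Grimme, the same saddle point carries a 29.8 kcal/mol barrier in free energy (low modes after Grimme, 1 atm) above the separated molecules at ωB97M-V/def2-TZVP//B3LYP-D3(BJ)/ma-def2-SVP (with p functions on hydrogen) in a conductor-like polarizable continuum model of acetonitrile.

The standard state comes last. Harmonic free energy on the molar scale yields a 25.2 kcal/mol barrier in free energy (harmonic, 1 M) above the separated molecules at ωB97M-V/def2-TZVP//B3LYP-D3(BJ)/ma-def2-SVP (with p functions on hydrogen) in a conductor-like polarizable continuum model of acetonitrile. The Grimme treatment on that same scale brings a 27.9 kcal/mol barrier in free energy (low modes after Grimme, 1 M) above the separated molecules at ωB97M-V/def2-TZVP//B3LYP-D3(BJ)/ma-def2-SVP (with p functions on hydrogen) in a conductor-like polarizable continuum model of acetonitrile.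

Where does the step lead once it is over the top? We note a reaction energy that comes to -8.3 kcal/mol in electronic energy between the minima at the two ends of the path at B3LYP-D3(BJ)/ma-def2-SVP (with p functions on hydrogen) in a conductor-like polarizable continuum model of acetonitrile. The step shows a reaction energy that comes to -12.0 kcal/mol in electronic energy between the minima at the two ends of the path at ωB97M-V/def2-TZVP//B3LYP-D3(BJ)/ma-def2-SVP (with p functions on hydrogen) in a conductor-like polarizable continuum model of acetonitrile. We also write a reaction energy that comes to -18.0 kcal/mol in electronic energy between the separate, relaxed molecules of the two sides at ωB97M-V/def2-TZVP//B3LYP-D3(BJ)/ma-def2-SVP (with p functions on hydrogen) in a conductor-like polarizable continuum model of acetonitrile. The blind forecast of -22.0 kcal/mol for the reaction energy in electronic energy between the separate, relaxed molecules of the two sides at ωB97M-V/def2-TZVP//B3LYP-D3(BJ)/ma-def2-SVP (with p functions on hydrogen) in a conductor-like polarizable continuum model of acetonitrile lies 4.0 kcal/mol under the calculated value.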